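In `COC(=O)[C:5]1=[C:9](OC(F)(F)F)[O:10][C:1](=[O:3])[C:6]1=[O:2]>>COC(=O)[C:5]([C:9](OC(F)(F)F)=[O:10])=[C:6]=[O:2].[C-:1]#[O+:3]`, a methyl ester group sits on C5 and a trifluoromethoxy group on C9, and these two carbons are joined by the double bond of the reactant's ring. As drawn, from left to right, this step is a loss of carbon monoxide from a furan-2,3-dione to an alpha-oxoketene. The reactant `COC(=O)[C:5]1=[C:9](OC(F)(F)F)[O:10][C:1](=[O:3])[C:6]1=[O:2]` is a five-membered ring of four carbons and one oxygen, in the sequence C5, C9, O10, C1, C6. Two of its ring carbons carry a carbonyl oxygen outside the ring: C1 bears O3, and C6 bears O2. These two carbonyl carbons are bonded directly to each other through C1-C6. C1 has the ring oxygen O10 as its other ring neighbour, and C6 has C5. C9 carries two oxygens, O10 in the ring and the oxygen of the trifluoromethoxy group, while its ring neighbour C5 carries the ester carbonyl carbon. No ring atom bears a hydrogen; the only hydrogens in the molecule are those of the methyl group. Two bonds break, O10-C1 and C1-C6, and these are the two ring bonds at C1. This carbon departs with O3, and the ring is gone. The departing fragment is `[C-:1]#[O+:3]`, drawn with a triple bond between C1 and O3, a formal negative charge on C1 and a formal positive charge on O3. In the open-chain product `COC(=O)[C:5](=[C:6]=[O:2])[C:9](=[O:10])OC(F)(F)F`, O10-C9 rises to a double bond, C5-C9 drops to a single bond, and C6-C5 rises to a double bond. C6 now stands in a ketene unit with C5 and O2, and C9 is a carbonyl carbon bearing O10 and the trifluoromethoxy group. Barriers from the reactant at its lowest located minimum, in electronic energy, in the gas phase, on geometries optimised at B3LYP-D3(BJ)/def2-SVP. From M06-2X/def2-TZVP to ωB97M-V/def2-TZVP this step's barrier goes from 16.7 kcal/mol to 16.3 kcal/mol: by -0.4 kcal/mol. In its class, 219 steps computed alike, the same change comes to -1.0 kcal/mol in the median and to between -1.5 kcal/mol and -0.4 kcal/mol in eight of ten: this step lies at the upper edge of that span. For a next step of this class computed alike: add the class's median to the barrier at M06-2X/def2-TZVP and allow for 0.6 kcal/mol: so near the sum came to the barrier at ωB97M-V/def2-TZVP in eight of ten or more of these steps. Tried on this step: 15.7 kcal/mol expected, 16.3 kcal/mol found at ωB97M-V/def2-TZVP: off by 0.6 kcal/mol, inside the allowance.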